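Take `C[C@H:7]1[C:6](=O)[CH:3]=[C:2]1C(F)(F)F>>C/[CH:7]=[C:2](\C(F)(F)F)[CH:3]=[C:6]=O`: which bonds have to be made and broken? C6-C7 breaks, and that opens the four-membered ring of C2, C3, C6 and C7. Nothing new joins two atoms that were apart in the drawing; what is made is bond order along links already there. C6-C3 rises to a double bond, C2-C7 rises to a double bond, and C3-C2 drops to a single bond. C6 keeps its oxygen, C2 keeps the trifluoromethyl group, and C7 keeps the methyl group. As drawn, from left to right, this step is an electrocyclic ring opening of a cyclobutenone to a vinylketene.

The drawing names these bonds, but what does it leave open? It holds no energy. The saddle point and the minima on both sides were optimised at B3LYP-D3(BJ)/def2-SVP, and each other level here is a single point on those structures. So two things have to be known. How high is the saddle point above the ring? And what number does each level attach to that same saddle point?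

The setting, unless another is named: electronic energy, B3LYP-D3(BJ)/def2-SVP, the gas phase, with a barrier measured from the reactant at its lowest located minimum. The level that found the structures assigns the step a barrier of 24.8 kcal/mol above the reactant at its lowest located minimum, in electronic energy at B3LYP-D3(BJ)/def2-SVP in the gas phase. What does a different level say of the very same structures? The first single point gives a barrier of 28.4 kcal/mol above the reactant at its lowest located minimum, in electronic energy at M06-2X/6-31G(d)//B3LYP-D3(BJ)/def2-SVP in the gas phase. What of a third level? The calculation there returns a barrier of 27.4 kcal/mol above the reactant at its lowest located minimum, in electronic energy at PBE0-D3(BJ)/def2-SVP//B3LYP-D3(BJ)/def2-SVP in the gas phase. One level remains to be asked, and it brings a barrier of 28.7 kcal/mol above the reactant at its lowest located minimum, in electronic energy at ωB97X-D/def2-TZVP//B3LYP-D3(BJ)/def2-SVP in the gas phase.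

The barrier is one question, and the two ends of the path are another. How do `C[C@H]1C(=O)C=C1C(F)(F)F` and `C/C=C(/C=C=O)C(F)(F)F` stand to each other? The level of the structures assigns them a -5.2 kcal/mol reaction energy between the reactant and the product, each at its lowest located minimum, in electronic energy at B3LYP-D3(BJ)/def2-SVP in the gas phase. The first single point gives a -3.2 kcal/mol reaction energy between the reactant and the product, each at its lowest located minimum, in electronic energy at M06-2X/6-31G(d)//B3LYP-D3(BJ)/def2-SVP in the gas phase. The second returns a -0.6 kcal/mol reaction energy between the reactant and the product, each at its lowest located minimum, in electronic energy at PBE0-D3(BJ)/def2-SVP//B3LYP-D3(BJ)/def2-SVP in the gas phase. The third brings a -1.0 kcal/mol reaction energy between the reactant and the product, each at its lowest located minimum, in electronic energy at ωB97X-D/def2-TZVP//B3LYP-D3(BJ)/def2-SVP in the gas phase.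

Now a sceptic wants each barrier set against the level of the structures: how wide is each gap, and on which side does it lie? For the first single point, with B3LYP-D3(BJ)/def2-SVP as the reference, M06-2X/6-31G(d)//B3LYP-D3(BJ)/def2-SVP gives a barrier, counted from the reactant at its lowest located minimum, that is 3.6 kcal/mol higher, in electronic energy in the gas phase. For the second, with B3LYP-D3(BJ)/def2-SVP as the reference, PBE0-D3(BJ)/def2-SVP//B3LYP-D3(BJ)/def2-SVP gives a barrier, counted from the reactant at its lowest located minimum, that is 2.6 kcal/mol higher, in electronic energy in the gas phase. For the third, with B3LYP-D3(BJ)/def2-SVP as the reference, ωB97X-D/def2-TZVP//B3LYP-D3(BJ)/def2-SVP gives a barrier, counted from the reactant at its lowest located minimum, that is 3.9 kcal/mol higher, in electronic energy in the gas phase.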